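`C[C:4](C)=[CH:9]OC(F)(F)F.C[C:10](=[O:8])[O:1][OH:6]`

Two methyl groups sit on C4 and a trifluoromethoxy group sits on C9 in the reaction as drawn, `C[C:4](C)=[CH:9]OC(F)(F)F.C[C:10](=[O:8])[O:1][OH:6]>>C[C:4]1(C)[C@H:9](OC(F)(F)F)[O:6]1.C[C:10]([OH:8])=[O:1]`. C9 also bears one hydrogen, while O6 is the peroxide oxygen that carries H6 and is bonded to O1. The step drawn here, read from left to right, is an epoxidation of an alkene by a peracid (the Prilezhaev reaction). What has to change? C4-O6, C9-O6 and H6-O8 form, and O6-O1 and O6-H6 break. C4-C9 drops to a single bond, O1-C10 rises to a double bond and C10-O8 drops to a single bond.

What can be expected before any number arrives? From these structures one would expect the oxygen on C9 to make the alkene nucleophilic and the barrier lower than for a plain alkene. The forecaster reasoned that the two methyl groups on C4 should add donation. It reasoned that the trifluoromethoxy group should blunt the donation from its oxygen and that this peracid should be less activated than the most reactive ones. The forecaster concluded that reactivity should lie between that of a simple trisubstituted alkene and that of a true alkyl enol ether. The forecaster reasoned that a weak oxygen-oxygen bond and a carbon-carbon pi bond should give way to two carbon-oxygen sigma bonds and a carboxylic acid. It judged that the three-membered ring should reduce the gain and that the exchange should still be very favourable.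

How high is the step, and counted from where? Unless the sentence names something else, read every energy as electronic energy at ωB97M-V/def2-TZVP on geometries from B3LYP-D3(BJ)/def2-SVP in the gas phase and every barrier as measured from the separated molecules. The saddle point gives a barrier that comes to 22.6 kcal/mol above the separated molecules, in electronic energy at ωB97M-V/def2-TZVP//B3LYP-D3(BJ)/def2-SVP in the gas phase. The blind forecast of 15.0 kcal/mol for the barrier in electronic energy above the separated molecules at ωB97M-V/def2-TZVP//B3LYP-D3(BJ)/def2-SVP in the gas phase turned out 7.6 kcal/mol too low.

Which kind of energy is being quoted? Zero-point energy is the first thing to ask about, and the calculation then has a barrier that comes to 22.3 kcal/mol above the separated molecules, in electronic energy with zero-point energy at ωB97M-V/def2-TZVP//B3LYP-D3(BJ)/def2-SVP in the gas phase. Enthalpy brings a barrier that comes to 22.3 kcal/mol above the separated molecules, in enthalpy at ωB97M-V/def2-TZVP//B3LYP-D3(BJ)/def2-SVP in the gas phase. Free energy with harmonic vibrations brings a barrier that comes to 33.8 kcal/mol above the separated molecules, in free energy (harmonic, 1 atm) at ωB97M-V/def2-TZVP//B3LYP-D3(BJ)/def2-SVP in the gas phase. The treatment of low modes after Grimme gives each vibration an entropy between that of a harmonic oscillator and that of a free rotor, closer to the rotor the softer the vibration, while zero-point energy and enthalpy stay harmonic. With that treatment the step has a barrier that comes to 35.1 kcal/mol above the separated molecules, in free energy (low modes after Grimme, 1 atm) at ωB97M-V/def2-TZVP//B3LYP-D3(BJ)/def2-SVP in the gas phase. The standard state is the remaining choice, and harmonic vibrations give a barrier that comes to 31.9 kcal/mol above the separated molecules, in free energy (harmonic, 1 M) at ωB97M-V/def2-TZVP//B3LYP-D3(BJ)/def2-SVP in the gas phase. The low-mode treatment gives a barrier that comes to 33.2 kcal/mol above the separated molecules, in free energy (low modes after Grimme, 1 M) at ωB97M-V/def2-TZVP//B3LYP-D3(BJ)/def2-SVP in the gas phase.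

How firm is the electronic barrier when the geometries stay and the level changes? The barrier in electronic energy above the separated molecules in the gas phase, always with the saddle point and the minima on both sides as optimised at B3LYP-D3(BJ)/def2-SVP, comes to 10.4 kcal/mol at B3LYP-D3(BJ)/def2-SVP, 13.2 kcal/mol at B3LYP-D3(BJ)/def2-TZVP, 23.9 kcal/mol at M06-2X/6-31G(d), 26.8 kcal/mol at M06-2X/def2-TZVP and 22.6 kcal/mol at ωB97M-V/def2-TZVP. Within one functional, set against B3LYP-D3(BJ)/def2-SVP, B3LYP-D3(BJ)/def2-TZVP//B3LYP-D3(BJ)/def2-SVP raises the barrier, counted from the separated molecules, by 2.8 kcal/mol; both barriers are in electronic energy in the gas phase. With a change of functional, set against B3LYP-D3(BJ)/def2-SVP, M06-2X/6-31G(d)//B3LYP-D3(BJ)/def2-SVP raises the barrier, counted from the separated molecules, by 13.5 kcal/mol; both barriers are in electronic energy in the gas phase. One comparison remains: set against B3LYP-D3(BJ)/def2-SVP, M06-2X/def2-TZVP//B3LYP-D3(BJ)/def2-SVP raises the barrier, counted from the separated molecules, by 16.4 kcal/mol; both barriers are in electronic energy in the gas phase.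

Where does the step lead? The path has a reaction energy of -58.8 kcal/mol between the minima at the two ends of the path, in electronic energy at ωB97M-V/def2-TZVP//B3LYP-D3(BJ)/def2-SVP in the gas phase. The geometries' own level gives a reaction energy of -57.8 kcal/mol between the minima at the two ends of the path, in electronic energy at B3LYP-D3(BJ)/def2-SVP in the gas phase. The two sides have a reaction energy of -55.1 kcal/mol between the separate, relaxed molecules of the two sides, in electronic energy at ωB97M-V/def2-TZVP//B3LYP-D3(BJ)/def2-SVP in the gas phase. The blind forecast of -55.0 kcal/mol for the reaction energy in electronic energy between the separate, relaxed molecules of the two sides at ωB97M-V/def2-TZVP//B3LYP-D3(BJ)/def2-SVP in the gas phase turned out 0.1 kcal/mol too high, which counts as a hit.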